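`CCC/[C:7](C)=[S+:3]/[O-:8].c1coc([C:4]#[CH:9])n1`

Notes for later. The ring to keep in view holds the five reacting atoms at the saddle point: C7, S3, O8, C4 and C9. The reaction as drawn: `CCC/[C:7](C)=[S+:3]/[O-:8].c1coc([C:4]#[CH:9])n1>>CCC[C@@:7]1(C)[S:3][O:8][C:4](c2ncco2)=[CH:9]1`.

As drawn, from left to right, this step is a 1,3-dipolar cycloaddition of a sulfine (a thiocarbonyl oxide) to an alkyne.

Start with the sulfine, `CCC/[C:7](C)=[S+:3]/[O-:8]`. Its C7 carries a methyl group and a propyl chain, and it has a double bond to S3. S3 is drawn with a formal positive charge and is bonded to O8, which is drawn with a formal negative charge. The reacting part of this molecule is therefore the chain C7, S3, O8, and both alkyl groups sit directly on its carbon end.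

Then the alkyne, `[CH:9]#[C:4]c1ncco1`. It is a terminal alkyne: C9 holds one hydrogen and its triple bond to C4. C4 holds the oxazole ring, attached through the ring carbon that lies between the ring oxygen and the ring nitrogen. That ring is five-membered and stands directly on the triple bond, with no atom in between.

Now the bonds, read off the two sides. Two bonds form: C7-C9 and O8-C4. So the carbon end of the sulfine joins the terminal alkyne carbon, the one with the hydrogen, and the oxygen end joins the alkyne carbon that bears the oxazole ring. C7-S3 drops to a single bond. C9-C4 drops to a double bond. S3-O8 is drawn as a single bond on both sides, and the formal charges on S3 and O8 appear on the left side alone. No drawn bond breaks.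

The product is `CCC[C@:7]1(C)[CH:9]=[C:4](c2ncco2)[O:8][S:3]1`. Walking round its new ring: C7 is bonded to S3, S3 to O8, O8 to C4, C4 by a double bond to C9, and C9 back to C7. C7 now holds four different groups: the methyl group, the propyl chain, S3 and C9. The product is drawn with one configuration at that centre. C4 keeps the oxazole ring, C9 keeps its hydrogen, and the oxazole ring itself is drawn unchanged on both sides.

A bond's progress is the share made of its change in Wiberg bond order from end to end of the path; the energies, electronic, in the gas phase, at B3LYP-D3(BJ)/def2-SVP, count from the complex of the two partners.

20.1 kcal/mol is the barrier, -52.9 kcal/mol the reaction energy.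

The saddle point has C7-C9 at 2.05 Å (bond order 0.43) and O8-C4 at 2.50 Å (bond order 0.18).

30%: so far, on the mean, the two forming bonds have come at the saddle point; over 405 steps of the class, computed alike, the median is 30%, and the middle eight tenths run from 28% to 31%: this step lies at that median.

Up to a reaction energy of -57.5 kcal/mol, their median, these steps make up the more downhill half, with saddle points at a median of 29%; the other half at 30%: within a point of each other: in this class the two halves do not part; this step is of the less downhill half.

Beside two other classes computed alike, from the most downhill on, each with its median reaction energy and the median of how far the bonds have come at its saddle points: this step's class, 405 steps: -57.5 kcal/mol, 30%; a 1,3-dipolar cycloaddition of a nitrone to an alkene, 415 steps: -20.9 kcal/mol, 39%; a 1,5-shift of an acyl group between the two oxygens of an enol ester of a 1,3-dicarbonyl compound, 73 steps: +0.3 kcal/mol, 50%.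

On a next step of this step's class allow for 2 points to either side of the class's median: eight of ten or more of its steps lie within that. A basis as small as def2-SVP describes oxidised sulfur poorly. With the geometries unchanged, a better level, ωB97M-V/def2-TZVP, gives this step a barrier of 27.4 kcal/mol and a reaction energy of -45.9 kcal/mol. At ωB97M-V/def2-TZVP the median reaction energy for this step's class would be about -50 kcal/mol in place of -57.5 kcal/mol.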